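In `FC(F)(F)[c:9]1nc[cH:8][n:1][n:4]1.Fc1ccc(C[C:6]#[CH:7])cc1>>Fc1ccc(C[c:6]2[c:9](C(F)(F)F)nc[cH:8][cH:7]2)cc1.[N:1]#[N:4]`, the reacting carbons of the six-membered triazine ring are C9 and C8, linked on one side of the ring through N4 and N1. C9 carries a trifluoromethyl group and is bonded to N4 and to an unlabelled ring nitrogen. C8 carries a hydrogen and is bonded to N1 and to an unlabelled ring carbon. The partner is a terminal alkyne: C6 carries a methylene group that links it to a para-fluorophenyl ring, and C7 carries a hydrogen.

The step drawn here, read from left to right, is a Diels-Alder reaction of a triazine or pyridazine with an alkyne in which dinitrogen leaves in the same kinetic step. From the saddle point the path followed at this level leads down to the aromatic ring and dinitrogen and passes the bicyclic adduct's geometry without stopping at a minimum.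

Two bonds form between the partners. C9-C6 joins the carbon bearing the trifluoromethyl group to the carbon bearing the methylene group, and C8-C7 joins the two carbons that bear hydrogen. Two bonds break in the triazine ring: C9-N4 breaks and N1-C8 breaks. N4 and N1 leave as dinitrogen, and N4-N1 rises to a triple bond. C6-C7 is a triple bond in the alkyne and a ring bond in the product. The new six-membered ring of `Fc1ccc(C[c:6]2[cH:7][cH:8]cn[c:9]2C(F)(F)F)cc1` is a pyridine, in which C6 and C7 stand where N4 and N1 stood, the trifluoromethyl group on C9 lies beside the ring nitrogen, and the methylene group lies on the neighbouring C6.

Electronic energies in the gas phase, barriers from the separated molecules; both levels on geometries from B3LYP-D3(BJ)/def2-SVP. From B3LYP-D3(BJ)/def2-SVP to ωB97M-V/def2-TZVP this step's barrier goes from 16.2 kcal/mol to 21.7 kcal/mol: by +5.5 kcal/mol. The moves of 296 steps computed alike in its class have the median +4.1 kcal/mol; the middle eight tenths reach from +3.0 kcal/mol to +6.4 kcal/mol: this step lies inside that span. A next step of this class computed alike: its barrier at B3LYP-D3(BJ)/def2-SVP plus the class's median, give or take 2.3 kcal/mol, is what to expect at ωB97M-V/def2-TZVP: it held in eight of ten or more of these steps. Before anything is added, this step's two barriers stand 5.5 kcal/mol apart; adding the median gives 20.3 kcal/mol and leaves 1.4 kcal/mol: within the allowance. The 296 steps counted do not include this step.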